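The forecaster could see the structures, the bonds that change, the level and the medium; it could see no number of the calculation. The drawing is where any reasoning has to start: `COc1cccc([CH2:4][CH2:8][O:3][C:9](SC)=[S:1])c1>>COc1cccc([CH:4]=[CH2:8])c1.CS[C:9](=[O:3])[SH:1]`. As drawn, from left to right, this step is a Chugaev elimination.

What does the drawing itself settle? On the left, C4 carries the aryl ring with its meta methoxy group and the hydrogen H4. C8 is joined to C4 and to O3, and O3 is joined to C9, which bears the thiocarbonyl sulfur S1 and a methylthio group. On the right, the former H4 sits on S1 and the aryl ring carries a vinyl group. So H4-S1 forms, and H4-C4 and C8-O3 break. As drawn, C4-C8 rises to a double bond, O3-C9 rises to a double bond and C9-S1 drops to a single bond. The drawing leaves open what all this costs and what the transition state looks like.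

The forecaster reasoned that the hydrogen would pass from carbon to sulfur in one motion around a ring of six atoms. It reasoned that the change from thiocarbonyl to carbonyl would pay for much of the cost. The forecaster thought that the benzylic position of H4 would weaken its bond to carbon. It expected the new double bond to be conjugated with the aryl ring at the transition state. The meta methoxy group was thought to change little. The barrier should therefore lie below that of a plain alkyl analogue. For the geometry, the forecaster pictured a hydrogen transfer roughly midway at the energy peak. H4-C4 would be clearly stretched, and H4-S1 would still be clearly longer than its final value. The forecaster judged the overall picture balanced between the two ends, so it concluded that the transition state would be central.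

Before any energy means anything, its terms have to be fixed: the level is M06-2X/def2-TZVP//B3LYP-D3(BJ)/def2-SVP in the gas phase, the energies are given in electronic energy and a barrier is counted from the minimum at the reactant end of the path, unless something else is named. Is there one saddle point to speak of? The optimised structure has a single imaginary frequency of 683i cm-1, and the path has a single stage. The overall balance of the step comes to a reaction energy of 6.5 kcal/mol at M06-2X/def2-TZVP//B3LYP-D3(BJ)/def2-SVP in the gas phase, in electronic energy, between the minima at the two ends of the path. And the cost of getting across? The calculation gives a barrier of 45.3 kcal/mol at M06-2X/def2-TZVP//B3LYP-D3(BJ)/def2-SVP in the gas phase, in electronic energy, above the minimum at the reactant end of the path. The blind forecast of 33.0 kcal/mol for the barrier in electronic energy above the minimum at the reactant end of the path at M06-2X/def2-TZVP//B3LYP-D3(BJ)/def2-SVP in the gas phase came out 12.3 kcal/mol too low.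

What has happened to the hydrogen at that point? Begin on the carbon side, where the reactant has an H4-C4 distance of 1.10 Å at the reactant end of the path and the saddle point has an H4-C4 distance of 1.26 Å at the transition state. The forecast of 1.38 Å for H4-C4 came out 0.12 Å too long. On the sulfur side, the saddle point has an H4-S1 distance of 1.78 Å, to be read beside an H4-S1 distance of 1.35 Å at the product end of the path. The blind forecast of 1.62 Å for H4-S1 at the transition state came out 0.16 Å too short. The third bond still needs checking: the computed path runs from a C8-O3 distance of 1.44 Å at the reactant end of the path to a C8-O3 distance of 2.00 Å at the transition state.

Distances give no common scale across different bonds, so a measure has to be named: by bond order is meant the Wiberg bond order in the IAO basis, by charge the IAO charge, at B3LYP-D3(BJ)/def2-SVP. At the saddle point, the three bonds on the drawn list carry an H4-S1 bond order of 0.35 at the transition state, an H4-C4 bond order of 0.54 and a C8-O3 bond order of 0.36. The bonds around the ring that change their order stand at a C4-C8 bond order of 1.31, an O3-C9 bond order of 1.49 and a C9-S1 bond order of 1.31. And the charges on the two atoms around C9? O3 goes from a charge of -0.30 e on O3 at the reactant end of the path to a charge of -0.42 e on O3 at the transition state. S1 goes from a charge of -0.20 e on S1 at the reactant end of the path to a charge of -0.16 e on S1 at the transition state.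

How far along is each bond, then? H4-S1 has covered 36% of the way to its product bond order. H4-C4 has covered 42% of the way to its product bond order. C8-O3 has covered 60% of the way to its product bond order. Across the three, on average the three forming and breaking bonds stand at 46% of their change in bond order. The blind forecast that the transition state would be central holds: this is a central transition state.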